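Step to study, starting from the bonds to make and break by their labels: `[H]/N=[C:5](\C)[NH:8]N[CH:1]=[O:2]>>[H]/N=[C:5](\C)[O:2][CH:1]1N[NH:8]1`. What is called its class here: steps of two public data sets, computed anew, whose bonds form, break and change in order between the same elements and in the same pattern as this one's. Two bonds have to form, N8-C1 and C5-O2. One has to break, N8-C5. C1-O2 drops to a single bond in the same step.

The reactant is an open chain, neutral, with no ring and no formal charge. Start at its imine end: C5 bears a methyl group, a double bond to an imine nitrogen that carries one hydrogen, and a single bond to N8. N8 carries one hydrogen and is joined to a second nitrogen, unlabelled, which also carries one hydrogen. That second nitrogen bears the formyl group: C1 with its one hydrogen and a double bond to O2. C5 and C1 stand at the two ends of the nitrogen-nitrogen link, with N8 on the C5 side and the unlabelled nitrogen on the C1 side. Counted along the chain, N8 and C1 are separated by the unlabelled nitrogen, and C5 and O2 by three atoms: N8, the unlabelled nitrogen and C1. The nitrogen-nitrogen bond, the methyl group, the imine double bond and the bond from the unlabelled nitrogen to C1 are the same on both sides of the arrow.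

At the saddle point the reacting atoms N8, C1, O2 and C5 form a ring of four atoms.

New in the product `[H]/N=[C:5](\C)[O:2][CH:1]1N[NH:8]1`: a three-membered ring of C1, N8 and the unlabelled nitrogen, with an oxygen link from that ring to C5. C1 now bears its hydrogen, O2 and two ring nitrogens; C5 bears the methyl group, the imine nitrogen and O2.

The geometries come from B3LYP-D3(BJ)/def2-SVP; the barriers, electronic energies in the gas phase, count from the minimum at the reactant end of the path. This step's barrier reads 79.7 kcal/mol at M06-2X/def2-TZVP and 80.0 kcal/mol at ωB97M-V/def2-TZVP, a move by +0.3 kcal/mol. The class's own record, 96 steps computed alike: a median move of -0.6 kcal/mol, eight of ten from -2.4 kcal/mol to +0.5 kcal/mol: this step lies inside that span. In eight of ten or more of these steps the class's median, added to the barrier at M06-2X/def2-TZVP, gave the barrier at ωB97M-V/def2-TZVP to within 1.8 kcal/mol: on a next step of the class computed alike allow for that much. For this step too the sum came within the allowance: 79.1 kcal/mol, 0.9 kcal/mol from its barrier at ωB97M-V/def2-TZVP; without the median added the miss is 0.3 kcal/mol; this step is itself among the 96 steps counted.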